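`C[c:9]1[n:4][n:8](-c2ccccc2Cl)[c:5](=O)[o:1]1>>C[C:9]#[N+:4][N-:8]c1ccccc1Cl.O=[C:5]=[O:1]`

`C[c:9]1[n:4][n:8](-c2ccc(Cl)cc2)[c:5](=O)[o:1]1>>C[C:9]#[N+:4][N-:8]c1ccc(Cl)cc1.O=[C:5]=[O:1]`

Read from left to right, both reactions drawn here are of one class: each is a loss of carbon dioxide from a 1,3,4-oxadiazol-2(3H)-one to a nitrile imine.

The 2-chlorophenyl member and the 4-chlorophenyl member differ in one thing: the place of the chlorine on the phenyl ring carried by N8. Each starting material is a five-membered ring holding one oxygen, two nitrogens and two carbons. Going round it, O1 is bonded to C5 and C9, N8 to C5 and N4, and N4 to C9. C5 also carries a carbonyl oxygen outside the ring, and C9 carries a methyl group. The changed group sits directly on N8, which is one end of a bond that breaks. In the 2-chlorophenyl member the chlorine stands on the ring carbon next to the one bonded to N8; in the 4-chlorophenyl member it stands on the ring carbon opposite that one. In both reactions two bonds break, C9-O1 and N8-C5, and the five-membered ring opens. C9-N4 rises to a triple bond, and C5-O1 rises to a double bond. One product is carbon dioxide, built from C5, O1 and the carbonyl oxygen. The other is the nitrile imine, with the methyl group on C9, a positive charge on N4, and a negative charge on N8, which keeps its chlorophenyl group.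

Both kinds of energy rest on the geometries computed at B3LYP-D3(BJ)/def2-SVP, and the harmonic frequencies are computed there too; at 1.0 kcal/mol or less a gap counts as too close to call; either member's barrier starts from the reactant at its lowest located minimum; every barrier below is computed at B3LYP-D3(BJ)/def2-SVP in the gas phase; a free energy here means 298.15 K and an ideal gas at 1 atm for every molecule.

In electronic energy the calculation gives 50.8 kcal/mol for the 2-chlorophenyl member and 54.1 kcal/mol for the 4-chlorophenyl member; the gap is 3.3 kcal/mol, and the lower barrier is the 2-chlorophenyl member's.

The 2-chlorophenyl member comes to a barrier of 45.9 kcal/mol in free energy, the 4-chlorophenyl member to one of 48.2 kcal/mol; the gap is 2.3 kcal/mol, and the lower barrier is the 2-chlorophenyl member's.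

Going from electronic energy to free energy, the barrier of the 2-chlorophenyl member moves by -4.9 kcal/mol, that of the 4-chlorophenyl member by -5.9 kcal/mol; the 4-chlorophenyl member's barrier less the 2-chlorophenyl member's makes a gap of +3.3 kcal/mol before the change and of +2.3 kcal/mol after, a move of 1.0 kcal/mol.

Taking the counted pairs of the class together, 86 pairs of 41 reactions, a gap moves by 0.5 kcal/mol in the median where a barrier moves by 5.6 kcal/mol (sizes alone), and by 1.2 kcal/mol or less in eight pairs of ten; 29 of the pairs have a gap that is called in electronic energy: in free energy the order is kept in 28 of these, turned round in none and too close to call in 1; this pair is among those counted.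

With a further pair of the class in view, the gap in free energy is estimated as the gap in electronic energy, plus or minus 1.2 kcal/mol in eight cases of ten; a barrier by itself moves by 5.6 kcal/mol in the median, at least twice as far as a gap (0.5 kcal/mol); the 1.2 kcal/mol comes from the spread of the gaps' moves and holds nothing of the error of the harmonic treatment.

With 1.0 kcal/mol, the move of this pair's gap lies within the 1.2 kcal/mol that eight of ten keep; the pair's order holds: the 2-chlorophenyl member has the lower barrier in electronic energy and in free energy.

How often such an estimate holds was counted on some computed cases of the class; for further cases it may hold less often.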